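The bonds to be made in `FC(F)(F)[C:7]#[N+:4][O-:3].CO[C@H](C)[CH:2]=[O:1]>>CO[C@H](C)[C@H:2]1[O:3][N:4]=[C:7](C(F)(F)F)[O:1]1` are C7-O1 and O3-C2: two bonds form, and no bond between the drawn atoms is lost outright.

The step drawn here, read from left to right, is a 1,3-dipolar cycloaddition of a nitrile oxide to a carbonyl group.

What are the two molecules? The first, `[O-:3][N+:4]#[C:7]C(F)(F)F`, is neutral overall and is drawn with a formal positive charge on N4 and a formal negative charge on O3. C7 is joined to N4 by a triple bond, and N4 is joined to O3 by a single bond. The second, `CO[C@H](C)[CH:2]=[O:1]`, is an aldehyde: C2 holds O1 through a double bond, and it also holds one hydrogen and a carbon side chain.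

Which groups stand on or next to the reacting atoms? C7 bears the trifluoromethyl group. C2 bears its hydrogen, and next to C2 stands a stereocentre that carries a methoxy group, a methyl group and a hydrogen. N4, O3 and O1 bear no further groups.

Which atom meets which? C7, the carbon end of the first molecule, binds O1, the oxygen of the aldehyde. O3, the oxygen end of the first molecule, binds C2, the carbon of the aldehyde.

What becomes of the bonds already there? C7-N4 is drawn as a triple bond in the reactant and as a double bond in the product. O1-C2 drops to a single bond. O3-N4 is drawn as a single bond on both sides.

What does the product look like? In `CO[C@H](C)[C@H:2]1[O:3][N:4]=[C:7](C(F)(F)F)[O:1]1` a ring of five atoms is closed, running C2, O3, N4, C7, O1 and back to C2. C2 now holds two ring oxygens, its hydrogen and the side chain, and it is drawn as a stereocentre. C7 holds N4, O1 and the trifluoromethyl group. The formal charges of the first molecule are gone.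

What lies between the two ends? At the saddle point the reacting atoms form a ring of five atoms. The question left is how far C7-O1 and O3-C2 have come at that point.

Counted from the complex of the two partners, the energies are electronic, at B3LYP-D3(BJ)/def2-SVP in the gas phase; how far a bond has come is measured by the share made of its change in Wiberg bond order from end to end of the path. 18.6 kcal/mol is the barrier, -28.6 kcal/mol the reaction energy. The saddle point has C7-O1 at 1.91 Å (bond order 0.34) and O3-C2 at 2.27 Å (bond order 0.26). There the two forming bonds have come 29% of their way on the mean; in its class, 50 steps computed alike, the median is 30% and eight of ten lie between 27% and 31%: this step lies inside that span. These steps split at their median reaction energy, -28.4 kcal/mol: the more downhill half has its saddle points at a median of 29%, the other half at 31%: in this class the bonds have come less far at the saddle points of the more downhill steps; this step is of the more downhill half. Three classes computed alike, in the order of their median reaction energies, each with that median and with the median of how far the bonds have come at its saddle points: 39 steps of the kind a [2+2] cycloaddition of a ketene with an alkyne to a cyclobutenone: -40.0 kcal/mol, 42%; this step's own class, 50 steps: -28.4 kcal/mol, 30%; 701 steps of the kind an electrocyclic ring opening of a cyclobutenone to a vinylketene: -1.1 kcal/mol, 59%. Within 3 points of the median of this step's class: there lie eight of ten or more of its steps, and so much a next step of the class has to allow for; less far the more downhill that next step is. B3LYP-D3(BJ)/def2-SVP puts this step's reaction energy too high: on the same geometries ωB97M-V/def2-TZVP gives -38.5 kcal/mol. At ωB97M-V/def2-TZVP the median reaction energy for this step's class would be about -38 kcal/mol in place of -28.4 kcal/mol.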